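`C/[CH:9]=[C:1](\O)[CH2:6][C:5](N)=O`

Student: from one and the same enol amide, which of two ring closures has which barrier, and how do the two saddle points differ?

Start with what the drawing shows. The reactant is `C/[CH:9]=[C:1](\O)C[C:5](N)=[O:3]`. C9 carries a methyl group and a hydrogen, and it is joined by a double bond to C1. C1 carries the hydroxyl group and a methylene group, which the second labelling calls C6. That methylene leads on to C5, the carbon of the amide, which bears the amino group and the doubly bonded oxygen O3.

Now the fork. On path 1, `C/[CH:9]=[C:1](\O)C[C:5](N)=[O:3]>>C[CH:9]1[O:3][C:5]2(N)C[C:1]21O`, C5-C1 forms and C9-O3 forms. C1-C9 drops to a single bond, and C5-O3 drops to a single bond. The product `CC1OC2(N)CC12O` has a three-membered carbon ring and a four-membered ring with one oxygen, and the two rings share an edge. On path 2, `C/[CH:9]=[C:1](\O)[CH2:6][C:5](N)=O>>C[CH:9]1[C:1](O)([C:5](N)=O)[CH2:6]1`, C6-C9 forms, C5-C1 forms and C6-C5 breaks, while C1-C9 drops to a single bond. The product `CC1CC1(O)C(N)=O` has one three-membered ring, with the hydroxyl and amide groups on the same carbon. On each path the reacting atoms form a ring of four atoms at the transition state.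

What would one say from the structures alone? A forecaster reasoned that both barriers should be high, since the amide carbon would have to bond to a carbon only one methylene away. It reasoned that the four-centre addition of path 1 would lack a good orbital pathway, and that the amide would give up its delocalisation on the way. The forecaster pictured path 2 as a bridged shift of the amide carbon, and it thought that the hydroxyl and amide groups could spread out the charge there. The forecaster expected that path 2 would have the lower barrier, since its product would hold one small ring and not two fused ones.

For the energies, the level is ωB97M-V/def2-TZVP//B3LYP-D3(BJ)/def2-SVP in the gas phase and the energies are given in electronic energy, unless something else is named; a barrier is counted from the minimum at the reactant end of the path. On the question of which path, the blind forecast that path 2 would have the lower barrier does not hold: the barrier in electronic energy above the minimum at the reactant end of the path at ωB97M-V/def2-TZVP//B3LYP-D3(BJ)/def2-SVP in the gas phase on path 2, 81.1 kcal/mol, is higher than that on path 1, 77.7 kcal/mol. As to the size of the gap, the blind forecast of 8.0 kcal/mol for the gap by which path 2 would lie below the other, both barriers taken in electronic energy above the minimum at the reactant end of the path at ωB97M-V/def2-TZVP//B3LYP-D3(BJ)/def2-SVP in the gas phase, came out 11.4 kcal/mol too large.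

Set side by side, the barrier in electronic energy above the minimum at the reactant end of the path at ωB97M-V/def2-TZVP//B3LYP-D3(BJ)/def2-SVP in the gas phase of path 2 lies 3.4 kcal/mol above that of path 1. In the calculation, path 1 is favoured over path 2, of the paths computed.

Next, where do the two products lie? Here the reaction energy in electronic energy between the minima at the two ends of the path at ωB97M-V/def2-TZVP//B3LYP-D3(BJ)/def2-SVP in the gas phase on path 1, 46.4 kcal/mol, is higher than that on path 2, 3.8 kcal/mol.

Then the saddle points themselves. A word on terms: by bond order is meant the Wiberg bond order in the IAO basis, by charge the IAO charge, at B3LYP-D3(BJ)/def2-SVP. On path 1, the two forming bonds have made 61% of their change in bond order on average at the transition state of path 1, and the transition state of path 1 is late. Of its two new bonds, C9-O3 is further along than C5-C1 at the transition state of path 1. On path 2, the three forming and breaking bonds have made 40% of their change in bond order on average at the transition state of path 2, and the transition state of path 2 is central. Among its three bonds, C5-C1 is further along than C6-C9 at the transition state of path 2, and C6-C9 is further along than C6-C5 at the transition state of path 2.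

How evenly do the bonds change on each path? By the computed measure, the synchronicity at the transition state of path 1, 0.62, and that at the transition state of path 2, 0.60, are about the same.

The amide carbon takes part in both closures, and its charge can be read beside that of its new partner. The optimised saddle point of path 1 has C5 with a charge of 0.35 e at the transition state of path 1 and C1 with a charge of -0.10 e. That of path 2 has C5 with a charge of 0.37 e at the transition state of path 2 and C1 with a charge of 0.20 e.

Now each barrier once again. Path 1 has a 78.3 kcal/mol barrier in electronic energy above the minimum at the reactant end of the path at B3LYP-D3(BJ)/def2-SVP in the gas phase on path 1. Path 2 has an 83.8 kcal/mol barrier in electronic energy above the minimum at the reactant end of the path at B3LYP-D3(BJ)/def2-SVP in the gas phase on path 2.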